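A: Start from the drawing, `C[C@@H]1[N:1]([CH3:9])[C@@H:5]1C#N`. A three-membered ring holds N1, C5 and a carbon that bears a methyl group. N1 carries the methyl group whose carbon is C9, and C5 carries a cyano group and the hydrogen H5.

B: And the products?

A: `C[C@@H]1[N+:1]([CH2-:9])=[C:5]1C#N` and `[H][H]`. C9-H9 breaks and C5-H5 breaks. H5-H9 forms, so the two hydrogens leave as one molecule. In the ring product N1 is drawn with a positive charge and a double bond to C5, and C9 is left as a methylene end with a negative charge.

B: So the departing hydrogens come from two carbons that are both bonded to N1. How high is the saddle point for that, and at which level was its geometry found?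

A: The convention comes before any energy: barriers are counted from the minimum at the reactant end of the path; unless something else is named they are given in electronic energy, in the gas phase, at B3LYP-D3(BJ)/def2-SVP. The geometry's own level yields a 77.7 kcal/mol barrier in electronic energy above the minimum at the reactant end of the path at B3LYP-D3(BJ)/def2-SVP in the gas phase.

B: And what does the step cost from end to end?

A: The computed value is a reaction energy of 63.6 kcal/mol in electronic energy between the minima at the two ends of the path at B3LYP-D3(BJ)/def2-SVP in the gas phase.

B: Now the single points. What does the level of the same name without the added term give?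

A: For this level the calculation finds a 79.1 kcal/mol barrier in electronic energy above the minimum at the reactant end of the path at B3LYP/def2-SVP//B3LYP-D3(BJ)/def2-SVP in the gas phase. As for the shift, set against B3LYP-D3(BJ)/def2-SVP, B3LYP/def2-SVP//B3LYP-D3(BJ)/def2-SVP raises the barrier, counted from the minimum at the reactant end of the path, by 1.4 kcal/mol, both in electronic energy in the gas phase.

B: Its reaction energy?

A: There we have a reaction energy of 63.1 kcal/mol in electronic energy between the minima at the two ends of the path at B3LYP/def2-SVP//B3LYP-D3(BJ)/def2-SVP in the gas phase.

B: Next the two levels with the other basis set. How far do their barriers differ from that of the geometry's own level?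

A: One of them gives an 87.6 kcal/mol barrier in electronic energy above the minimum at the reactant end of the path at M06-2X/def2-TZVP//B3LYP-D3(BJ)/def2-SVP in the gas phase. In the comparison, set against B3LYP-D3(BJ)/def2-SVP, M06-2X/def2-TZVP//B3LYP-D3(BJ)/def2-SVP raises the barrier, counted from the minimum at the reactant end of the path, by 10.0 kcal/mol, both in electronic energy in the gas phase. From end to end it has a reaction energy of 69.9 kcal/mol in electronic energy between the minima at the two ends of the path at M06-2X/def2-TZVP//B3LYP-D3(BJ)/def2-SVP in the gas phase.

B: And the remaining one?

A: Its result is an 88.1 kcal/mol barrier in electronic energy above the minimum at the reactant end of the path at ωB97M-V/def2-TZVP//B3LYP-D3(BJ)/def2-SVP in the gas phase, beside a reaction energy of 73.0 kcal/mol in electronic energy between the minima at the two ends of the path at ωB97M-V/def2-TZVP//B3LYP-D3(BJ)/def2-SVP in the gas phase.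

B: The shift?

A: Here, set against B3LYP-D3(BJ)/def2-SVP, ωB97M-V/def2-TZVP//B3LYP-D3(BJ)/def2-SVP raises the barrier, counted from the minimum at the reactant end of the path, by 10.4 kcal/mol, both in electronic energy in the gas phase.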